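`CC/[CH:1]=[CH:6]\[CH:7]=[CH2:5].O=C[CH:2]=[CH2:3]`

I start with the ring. At the saddle point the reacting atoms close a ring of six atoms: C1, C6, C7, C5, C2, C3. I check them against the drawn structures. The diene `CC/[CH:1]=[CH:6]\[CH:7]=[CH2:5]` brings C1, C6, C7 and C5, and it is s-cis. The other molecule `O=C[CH:2]=[CH2:3]` brings C2 and C3, and C2 carries the aldehyde group. The ethyl group stands on C1.

Now the bonds. C5-C2 forms. C1-C3 forms. C7-C6 rises to a double bond. C5-C7 drops to a single bond. C6-C1 drops to a single bond. C2-C3 drops to a single bond. The product is `CC[C@@H]1C=CC[C@H](C=O)C1`, a cyclohexene with the ethyl group and the aldehyde group on it. The approach is exo. I commit to that and move on.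

Next I need energies, and a convention for them. I fix it once: what follows is electronic energy at B3LYP-D3(BJ)/def2-SVP in the gas phase wherever nothing else is named, with each barrier counted from the separated molecules. The saddle point and the minima on both sides were optimised there, and every other level is a single point on those structures.

How high is the barrier at each of the other levels? How far does each number stand from that of the geometry's own level?

I take the levels one by one. Leaving this functional and basis set as they are, the calculation finds a barrier of 24.7 kcal/mol in electronic energy above the separated molecules at B3LYP/def2-SVP//B3LYP-D3(BJ)/def2-SVP in the gas phase. The next level in line yields a barrier of 15.7 kcal/mol in electronic energy above the separated molecules at PBE0-D3(BJ)/def2-TZVP//B3LYP-D3(BJ)/def2-SVP in the gas phase. The third level has a barrier of 21.6 kcal/mol in electronic energy above the separated molecules at ωB97M-V/def2-TZVP//B3LYP-D3(BJ)/def2-SVP in the gas phase.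

The reaction energies come next, in the same order. My reference is a reaction energy of -43.3 kcal/mol in electronic energy between the separate, relaxed molecules of the two sides at B3LYP-D3(BJ)/def2-SVP in the gas phase. Then I note a reaction energy of -35.2 kcal/mol in electronic energy between the separate, relaxed molecules of the two sides at B3LYP/def2-SVP//B3LYP-D3(BJ)/def2-SVP in the gas phase. After it stands a reaction energy of -47.2 kcal/mol in electronic energy between the separate, relaxed molecules of the two sides at PBE0-D3(BJ)/def2-TZVP//B3LYP-D3(BJ)/def2-SVP in the gas phase. Then comes a reaction energy of -44.9 kcal/mol in electronic energy between the separate, relaxed molecules of the two sides at ωB97M-V/def2-TZVP//B3LYP-D3(BJ)/def2-SVP in the gas phase.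

Now the shifts of the barrier, same order again. In electronic energy in the gas phase, the change from B3LYP-D3(BJ)/def2-SVP to B3LYP/def2-SVP//B3LYP-D3(BJ)/def2-SVP raises the barrier, counted from the separated molecules, by 10.5 kcal/mol. In electronic energy in the gas phase, the change from B3LYP-D3(BJ)/def2-SVP to PBE0-D3(BJ)/def2-TZVP//B3LYP-D3(BJ)/def2-SVP raises the barrier, counted from the separated molecules, by 1.5 kcal/mol. In electronic energy in the gas phase, the change from B3LYP-D3(BJ)/def2-SVP to ωB97M-V/def2-TZVP//B3LYP-D3(BJ)/def2-SVP raises the barrier, counted from the separated molecules, by 7.4 kcal/mol.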